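In `COC(=O)C[C:6]1=[CH:2][C@H:1]([SiH3:8])[CH:9]=[CH:7]1>>COC(=O)C[C:6]1=[CH:7][C@@H:9]([SiH3:8])[CH:1]=[CH:2]1`, the silyl group, with Si8 as its silicon, sits on ring carbon C1, which also bears one hydrogen, and an ester side chain, a methylene group linking the ring to a methyl ester, sits on C6. As drawn, from left to right, this step is a [1,5]-sigmatropic shift of a silyl group around a cyclopentadiene ring. The ring of the reactant is five-membered and all carbon. Going round it, one meets C1, C2, C6, C7 and C9, and C9 is bonded to C1 again. C1 is the one saturated ring carbon and a stereocentre. The double bonds as drawn are C6-C2 and C9-C7, and C1 is joined by single bonds to C2 and to C9. Each of C2, C7 and C9 carries one hydrogen, whereas C6 carries the side chain and no hydrogen. The two ring neighbours of C1 differ as drawn: C2 is bonded to the substituted C6, and C9 is bonded to C7, which bears hydrogen. Between the two drawings, Si8-C1 breaks and Si8-C9 forms in the same step. C1-C2 rises to a double bond, and C7-C6 rises to a double bond. C9-C7 drops to a single bond, and C6-C2 drops to a single bond. None of the bonds of the side chain changes. In the product, C9 is the saturated ring carbon and bears the silyl group and one hydrogen, while C1 bears hydrogen alone. The connectivity of the product is that of the reactant, and the stereo marks make the two drawn molecules mirror images. Geometries from B3LYP-D3(BJ)/def2-SVP; on them electronic energies in the gas phase, barriers from the reactant at its lowest located minimum. This step's barrier reads 11.6 kcal/mol at M06-2X/def2-TZVP and 12.7 kcal/mol at ωB97M-V/def2-TZVP, a move by +1.1 kcal/mol. Among the 212 steps of its class computed alike the median move is +1.0 kcal/mol; between +0.7 kcal/mol and +1.1 kcal/mol lie eight of ten: this step lies at the upper edge of that span. A next step of this class computed alike: its barrier at M06-2X/def2-TZVP plus the class's median, give or take 0.3 kcal/mol, is what to expect at ωB97M-V/def2-TZVP: it held in eight of ten or more of these steps. On this step itself 11.6 kcal/mol with the median added gives 12.6 kcal/mol, 0.1 kcal/mol from the 12.7 kcal/mol at ωB97M-V/def2-TZVP: within that allowance.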